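Look at the two partners as drawn. `C[C:3](C)=[N+:9]=[N-:5]` has two methyl groups on C3, with N9 in the middle of the chain and N5 at its far end. `C[C:8]#[C:6]CC#N` is a triple bond between C8 and C6, with a methyl group on C8 and a cyanomethyl group on C6. One methylene stands between C6 and the cyano group.

The whole change reads `C[C:3](C)=[N+:9]=[N-:5].C[C:8]#[C:6]CC#N>>C[C:3]1(C)[N:9]=[N:5][C:6](CC#N)=[C:8]1C`. C3-C8 and N5-C6 are the new bonds, and the product ring holds five atoms: C3, N9, N5, C6 and C8. C3-N9 drops to a single bond, and C8-C6 drops to a double bond.

As drawn, from left to right, this step is a 1,3-dipolar cycloaddition of a diazo compound to an alkyne.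

The forecaster reasoned that the methylene insulated the cyano group from the triple bond. It thought the diazo compound a strong nucleophile and the alkyne a poor acceptor. It concluded that the orbital match was mediocre. The barrier should depend mostly on the cost of bending the linear diazo unit and the linear alkyne. The methyl groups on C3 and C8 should add a slight penalty. The regiochemistry as drawn should add a further small one. For the reaction energy, the forecaster reasoned that the new bonds would outweigh the lost triple bond and diazo pi system. The new five-membered ring and the lost conjugation between the diazo carbon and nitrogen should give some of that gain back. The net change should still be downhill.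

Now to the calculation, where the level is ωB97M-V/def2-TZVP//B3LYP-D3(BJ)/def2-SVP in the gas phase, the energies are given in electronic energy and a barrier is counted from the separated molecules, unless something else is named. The climb to the saddle point is a barrier that comes to 12.6 kcal/mol in electronic energy above the separated molecules at ωB97M-V/def2-TZVP//B3LYP-D3(BJ)/def2-SVP in the gas phase. On this climb, the blind forecast of 18.0 kcal/mol for the barrier in electronic energy above the separated molecules at ωB97M-V/def2-TZVP//B3LYP-D3(BJ)/def2-SVP in the gas phase turned out 5.4 kcal/mol too high.

Adding the vibrations in stages changes what gets quoted. With zero-point energy the step has a barrier that comes to 13.7 kcal/mol in electronic energy with zero-point energy above the separated molecules at ωB97M-V/def2-TZVP//B3LYP-D3(BJ)/def2-SVP in the gas phase. Enthalpy gives a barrier that comes to 13.1 kcal/mol in enthalpy above the separated molecules at ωB97M-V/def2-TZVP//B3LYP-D3(BJ)/def2-SVP in the gas phase. Free energy brings a barrier that comes to 26.9 kcal/mol in free energy (harmonic, 1 atm) above the separated molecules at ωB97M-V/def2-TZVP//B3LYP-D3(BJ)/def2-SVP in the gas phase.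

The treatment of low modes after Grimme places each vibration's entropy between that of a harmonic oscillator and that of a free rotor, closer to the rotor the softer the vibration, and it leaves zero-point energy and enthalpy harmonic. Handled this way, the step has a barrier that comes to 27.1 kcal/mol in free energy (low modes after Grimme, 1 atm) above the separated molecules at ωB97M-V/def2-TZVP//B3LYP-D3(BJ)/def2-SVP in the gas phase. A change of standard state gives a barrier that comes to 25.0 kcal/mol in free energy (harmonic, 1 M) above the separated molecules at ωB97M-V/def2-TZVP//B3LYP-D3(BJ)/def2-SVP in the gas phase. With both changes the step has a barrier that comes to 25.2 kcal/mol in free energy (low modes after Grimme, 1 M) above the separated molecules at ωB97M-V/def2-TZVP//B3LYP-D3(BJ)/def2-SVP in the gas phase.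

The method can be varied as well. Keeping the structures of the saddle point and of the minima on both sides as B3LYP-D3(BJ)/def2-SVP gave them, the barrier in electronic energy above the separated molecules in the gas phase is 9.8 kcal/mol at B3LYP-D3(BJ)/def2-SVP, 9.6 kcal/mol at PBE0-D3(BJ)/def2-SVP, 11.0 kcal/mol at PBE0-D3(BJ)/def2-TZVP, 14.8 kcal/mol at ωB97X-D/def2-TZVP and 12.6 kcal/mol at ωB97M-V/def2-TZVP. Going through them in turn, with B3LYP-D3(BJ)/def2-SVP as the reference, PBE0-D3(BJ)/def2-SVP//B3LYP-D3(BJ)/def2-SVP moves the barrier, counted from the separated molecules, by no more than 0.2 kcal/mol, in electronic energy in the gas phase: the two values count as about the same. Next, with B3LYP-D3(BJ)/def2-SVP as the reference, PBE0-D3(BJ)/def2-TZVP//B3LYP-D3(BJ)/def2-SVP gives a barrier, counted from the separated molecules, that is 1.2 kcal/mol higher, in electronic energy in the gas phase. Then, with B3LYP-D3(BJ)/def2-SVP as the reference, ωB97X-D/def2-TZVP//B3LYP-D3(BJ)/def2-SVP gives a barrier, counted from the separated molecules, that is 5.0 kcal/mol higher, in electronic energy in the gas phase.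

The path ends with a -57.6 kcal/mol reaction energy in electronic energy between the minima at the two ends of the path at ωB97M-V/def2-TZVP//B3LYP-D3(BJ)/def2-SVP in the gas phase. It also shows a -52.2 kcal/mol reaction energy in electronic energy between the minima at the two ends of the path at B3LYP-D3(BJ)/def2-SVP in the gas phase. The step closes with a -61.8 kcal/mol reaction energy in electronic energy between the separate, relaxed molecules of the two sides at ωB97M-V/def2-TZVP//B3LYP-D3(BJ)/def2-SVP in the gas phase. The blind forecast of -45.0 kcal/mol for the reaction energy in electronic energy between the separate, relaxed molecules of the two sides at ωB97M-V/def2-TZVP//B3LYP-D3(BJ)/def2-SVP in the gas phase turned out 16.8 kcal/mol too high.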